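`CC[N+:2](=[CH2:3])[O-:8].Cl[C:5]#[CH:7]`

The reacting carbon C3 of the nitrone carries two hydrogens and no other group, and its neighbour N2 bears an ethyl group and the oxygen O8. In the alkyne, C5 bears the chlorine and C7 bears a hydrogen. The step as drawn is `CC[N+:2](=[CH2:3])[O-:8].Cl[C:5]#[CH:7]>>CC[N:2]1[CH2:3][CH:7]=[C:5](Cl)[O:8]1`. Two bonds form, C3-C7 and O8-C5. C3-N2 drops to a single bond, and C5-C7 drops from a triple to a double bond. In the product, C5 keeps the chlorine, and O8 is joined to both N2 and C5. The drawn product holds one five-membered ring. As drawn, from left to right, this step is a 1,3-dipolar cycloaddition of a nitrone to an alkyne.

The forecaster reasoned that the nitrone would be reactive because its terminal carbon was unhindered. It reasoned that the lowered acceptor orbital of the alkyne would keep the frontier orbital gap small. The forecaster concluded that the barrier should reflect only distortion and interaction. The forecaster reasoned that the reaction energy would come from trading the carbon-carbon pi bond of the alkyne and the carbon-nitrogen pi bond of the nitrone for two new single bonds. It thought the high-energy triple bond would add to the gain. The forecaster argued that the weak nitrogen-oxygen single bond in the ring would temper that gain.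

Here the level is ωB97M-V/def2-TZVP//B3LYP-D3(BJ)/def2-SVP in the gas phase, energies are told in electronic energy and a barrier is measured from the separated molecules, save where something else is named. The calculation finds a barrier of 12.4 kcal/mol above the separated molecules, in electronic energy at ωB97M-V/def2-TZVP//B3LYP-D3(BJ)/def2-SVP in the gas phase. On the height of the saddle point, the blind forecast of 13.0 kcal/mol for the barrier in electronic energy above the separated molecules at ωB97M-V/def2-TZVP//B3LYP-D3(BJ)/def2-SVP in the gas phase proved 0.6 kcal/mol too high, which counts as a hit.

The series of energies starts from that value. Its next entry is a barrier of 13.4 kcal/mol above the separated molecules, in electronic energy with zero-point energy at ωB97M-V/def2-TZVP//B3LYP-D3(BJ)/def2-SVP in the gas phase. Enthalpy brings a barrier of 12.8 kcal/mol above the separated molecules, in enthalpy at ωB97M-V/def2-TZVP//B3LYP-D3(BJ)/def2-SVP in the gas phase. Free energy comes next, with a barrier of 24.4 kcal/mol above the separated molecules, in free energy (harmonic, 1 atm) at ωB97M-V/def2-TZVP//B3LYP-D3(BJ)/def2-SVP in the gas phase. The treatment of low modes after Grimme places the entropy of each vibration between that of a harmonic oscillator and that of a free rotor, closer to the rotor the softer the vibration, while zero-point energy and enthalpy stay harmonic. That treatment yields a barrier of 24.6 kcal/mol above the separated molecules, in free energy (low modes after Grimme, 1 atm) at ωB97M-V/def2-TZVP//B3LYP-D3(BJ)/def2-SVP in the gas phase. For the other standard state, the harmonic treatment gives a barrier of 22.5 kcal/mol above the separated molecules, in free energy (harmonic, 1 M) at ωB97M-V/def2-TZVP//B3LYP-D3(BJ)/def2-SVP in the gas phase. The Grimme treatment there gives a barrier of 22.7 kcal/mol above the separated molecules, in free energy (low modes after Grimme, 1 M) at ωB97M-V/def2-TZVP//B3LYP-D3(BJ)/def2-SVP in the gas phase.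

The count can also start at the complex that the two partners form. From that minimum the path passes through a barrier of 15.3 kcal/mol above the complex of the two partners, in electronic energy at ωB97M-V/def2-TZVP//B3LYP-D3(BJ)/def2-SVP in the gas phase. In free energy, the same start carries a barrier of 18.2 kcal/mol above the complex of the two partners, in free energy (harmonic, 1 atm) at ωB97M-V/def2-TZVP//B3LYP-D3(BJ)/def2-SVP in the gas phase. Counted from the complex of the two partners the barrier in electronic energy at B3LYP-D3(BJ)/def2-SVP in the gas phase is 4.2 kcal/mol higher than counted from the separated molecules. Keep basis-set superposition in mind: with a double-zeta basis, partners that sit close use each other's basis functions, so the complex and the saddle point both come out a few kcal/mol too low relative to the separated molecules.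

The path closes with a reaction energy that comes to -52.4 kcal/mol between the minima at the two ends of the path, in electronic energy at ωB97M-V/def2-TZVP//B3LYP-D3(BJ)/def2-SVP in the gas phase. The same minima show a reaction energy that comes to -50.0 kcal/mol between the minima at the two ends of the path, in electronic energy at B3LYP-D3(BJ)/def2-SVP in the gas phase. The whole step shows a reaction energy that comes to -56.3 kcal/mol between the separate, relaxed molecules of the two sides, in electronic energy at ωB97M-V/def2-TZVP//B3LYP-D3(BJ)/def2-SVP in the gas phase. The blind forecast of -40.0 kcal/mol for the reaction energy in electronic energy between the separate, relaxed molecules of the two sides at ωB97M-V/def2-TZVP//B3LYP-D3(BJ)/def2-SVP in the gas phase proved 16.3 kcal/mol too high.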